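`C[C:8](F)=[C:9]=O.C[C:3](F)=[C:5]=O`

Both reactions join two ketenes, and one partner stays put: `CC(F)=C=O`, with a methyl group and a fluorine on C3 and the carbonyl carbon C5 bonded to it. The other ketene carries on C8 a methyl group and a second group: methoxy in `CO[C:8](C)=[C:9]=O`, fluoro in `CC(F)=C=O`. C9 is its carbonyl carbon. Two bonds form, C8-C5 and C9-C3, while C8-C9 and C3-C5 each drop to a single bond. The product of the methoxy member, `CO[C@:8]1(C)[C:9](=O)[C@:3](C)(F)[C:5]1=O`, is a four-membered ring carrying two ketone groups. The one change sits directly on C8, an atom that gains a bond.

The forecaster mistakenly reasoned that an oxygen lone pair on C8 would make that carbon a better attacker of C5; such a lone pair pushes π density towards the far carbon, C9, rather than C8. On that mistaken premise, the forecaster thought that fluorine would leave C8 a weaker attacker. It expected the same oxygen to help C9 as that carbon turned electron-poor. It expected the methoxy ketene to pay some of this back as a steadier starting molecule, but it judged that the supposed effect on the attack at C5 would outweigh that. It concluded that the methoxy member would have the lower barrier, and it guessed a figure for the gap.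

Barriers are counted from the separated molecules; unless something else is named they are given in electronic energy, in the gas phase, at ωB97M-V/def2-TZVP//B3LYP-D3(BJ)/def2-SVP. For the two barriers, the blind forecast that the methoxy member would have the lower barrier holds: the barrier in electronic energy above the separated molecules at ωB97M-V/def2-TZVP//B3LYP-D3(BJ)/def2-SVP in the gas phase for the methoxy member, 2.5 kcal/mol, is lower than that for the fluoro member, 4.3 kcal/mol. Side by side, the barrier in electronic energy above the separated molecules at ωB97M-V/def2-TZVP//B3LYP-D3(BJ)/def2-SVP in the gas phase of the methoxy member lies 1.8 kcal/mol below that of the fluoro member. On the size of that gap, the blind forecast of 3.0 kcal/mol for the gap by which the methoxy member would lie below the other, both barriers taken in electronic energy above the separated molecules at ωB97M-V/def2-TZVP//B3LYP-D3(BJ)/def2-SVP in the gas phase, came out 1.2 kcal/mol too large, which counts as a hit.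

The place to look now is each transition state. The charges are IAO charges and the bond orders are of Wiberg's kind, in the IAO basis, at B3LYP-D3(BJ)/def2-SVP. The bond at the changed carbon comes up next, along with the atoms of the unchanged partner. The two members are about the same in the C8-C5 distance, the charge on C3 and the charge on C5, all at the transition state. Turning to the other new bond, C9-C3 at the transition state of the methoxy member, 2.83 Å, is shorter than that bond at the transition state of the fluoro member, 2.89 Å. Within each member, at the transition state of the methoxy member, C8-C5 is further along than C9-C3, and at the transition state of the fluoro member, C8-C5 is further along than C9-C3. Along the path, the transition state is early in both members.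

C8 itself is the atom that carries the change, and the charge on C8 at the transition state of the methoxy member, 0.08 e, is more negative than that at the transition state of the fluoro member, 0.17 e. Its neighbour comes next: the charge on C9 at the transition state of the fluoro member, 0.48 e, is more negative than that at the transition state of the methoxy member, 0.51 e. Where the step ends, the reaction energy in electronic energy between the separate, relaxed molecules of the two sides at ωB97M-V/def2-TZVP//B3LYP-D3(BJ)/def2-SVP in the gas phase for the methoxy member, -43.1 kcal/mol, is higher than that for the fluoro member, -45.5 kcal/mol. One last pair of barriers: the barrier in electronic energy above the separated molecules at B3LYP-D3(BJ)/def2-SVP in the gas phase for the methoxy member, -2.2 kcal/mol, is lower than that for the fluoro member, -1.0 kcal/mol.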